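The forecaster saw the structures and the bonds that change, and saw no number of any calculation. Distances, energies and the shape of the path all lay out of its sight.

The step as drawn is `C[C:1](=O)[C@@:2]1(C)[CH:5]=[CH:8][C:4](C(=O)C(F)(F)F)=[CH:7]1>>C[C:1](=O)[C@@H:5]1[C:2](C)=[CH:7][C:4](C(=O)C(F)(F)F)=[CH:8]1`.

As drawn, from left to right, this step is a [1,5]-sigmatropic shift of an acyl group around a cyclopentadiene ring.

What can be read off the drawing? The ring holds five carbons: C2, C5, C8, C4 and C7. C2 carries a methyl group and the acetyl carbon C1, and its ring neighbours are C5 and C7. C4 carries the trifluoroacetyl group. C1-C2 breaks and C1-C5 forms. C2-C7 and C8-C4 rise to double bonds, while C5-C8 and C4-C7 drop to single bonds. Three things have to be known beyond this drawing: how long the two changing bonds are at the transition state, where that transition state lies between the two ends, and how high the barrier stands.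

The forecaster pictured C1 bridging C2 and C5 at the transition state. It reasoned that an acyl group should be a good migrator, because its carbonyl carbon could hold partial bonds to two ring carbons. The barrier should therefore lie clearly under that of an alkyl migration and over that of a hydrogen shift. The forecaster thought that the trifluoroacetyl group on C4 would lower it a little, because that group should withdraw electron density from the diene. The forecaster expected C1 to stand roughly equidistant from C2 and C5. It assumed that the old bond C1-C2 would be marginally longer than the new bond C1-C5, because it judged C2 the more substituted carbon. The forecaster concluded that such a three-centre arrangement would make the transition state central.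

Now the test, one question at a time. Does a single saddle point join the two ends? In the calculation, the path has a single stage, and the transition state has a single imaginary frequency of 491i cm-1.

How far from C2 has C1 moved at that point? The computed path runs from a C1-C2 distance of 1.55 Å at the reactant end of the path to a C1-C2 distance of 2.03 Å at the transition state. The forecast of 2.15 Å for C1-C2 was 0.12 Å too long, which counts as a hit.

And the bond being made? For the new bond the path holds a C1-C5 distance of 1.54 Å at the product end of the path and a C1-C5 distance of 2.01 Å at the transition state. The forecast of 2.10 Å for C1-C5 was 0.09 Å too long, which counts as a hit. C1-C5 at the transition state, 2.01 Å, and C1-C2, 2.03 Å, are about the same.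

A distance alone cannot say how much bonding is present, so a second measure is needed. Charges are IAO charges and bond orders are Wiberg bond orders in the IAO basis, at B3LYP-D3(BJ)/def2-SVP. The two bonds to the migrating carbon carry a bond order of 0.35 for C1-C5 at the transition state and a bond order of 0.34 for C1-C2. Around the ring stand a bond order of 1.37 for C2-C7 and a bond order of 1.33 for C8-C4. The remaining pair of ring bonds carry a bond order of 1.41 for C5-C8 and a bond order of 1.36 for C4-C7.

What do the three atoms at the centre of the shift carry? For the migrating carbon the calculation has a charge of 0.39 e on C1 at the reactant end of the path and a charge of 0.41 e on C1 at the transition state. The carbon being left has a charge of -0.02 e on C2 at the reactant end of the path and a charge of -0.01 e on C2 at the transition state. The carbon being reached has a charge of -0.15 e on C5 at the reactant end of the path and a charge of -0.17 e on C5 at the transition state.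

How far has each bond come? C1-C5 has made 37% of its change in bond order, and C1-C2 has made 63% of its change in bond order. At the transition state, C1-C5 is less advanced than C1-C2. The two forming and breaking bonds have made 50% of their change in bond order on average at the transition state. The blind forecast that the transition state would be central holds: this is a central transition state.

That leaves the energy, and a barrier means nothing until its reference is fixed. Barriers are counted from the reactant at its lowest located minimum; unless something else is named they are given in electronic energy, in the gas phase, at M06-2X/def2-TZVP//B3LYP-D3(BJ)/def2-SVP. For the two ends of the step, the calculation has a -2.5 kcal/mol reaction energy in electronic energy between the separate, relaxed molecules of the two sides at M06-2X/def2-TZVP//B3LYP-D3(BJ)/def2-SVP in the gas phase.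

Does a surrounding medium change the height? Going from the gas phase to a conductor-like polarizable continuum model of toluene at B3LYP-D3(BJ)/def2-SVP, in electronic energy, lowers the barrier, counted from the reactant at its lowest located minimum, by 1.1 kcal/mol. Going from the gas phase to a conductor-like polarizable continuum model of acetonitrile at B3LYP-D3(BJ)/def2-SVP, in electronic energy, lowers the barrier, counted from the reactant at its lowest located minimum, by 2.2 kcal/mol.

And how much does the height depend on the method? On the geometries optimised at B3LYP-D3(BJ)/def2-SVP, the saddle point's and those of the minima on both sides, the barrier in electronic energy above the reactant at its lowest located minimum in the gas phase comes to 25.0 kcal/mol at B3LYP-D3(BJ)/def2-SVP, 25.0 kcal/mol at B3LYP/6-31G(d), 24.6 kcal/mol at PBE0-D3(BJ)/def2-SVP, 27.9 kcal/mol at ωB97M-V/def2-TZVP and 26.2 kcal/mol at M06-2X/def2-TZVP. The blind forecast of 24.0 kcal/mol for the barrier in electronic energy above the reactant at its lowest located minimum at M06-2X/def2-TZVP//B3LYP-D3(BJ)/def2-SVP in the gas phase was 2.2 kcal/mol too low.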